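What bonds form and break in the step `C[C:8](C)=[O+:4][O-:7].CC(=O)OCC1([SH:2])CC1>>CC(=O)OCC1([S:2][C:8](C)(C)[O:4][OH:7])CC1`, and what stands at its reacting atoms?

Two methyl groups sit on C8, which is doubly bonded to O4. O4 carries the formal positive charge and is joined to O7, which carries the formal negative charge. In the other molecule, H2 sits on S2, and S2 stands on a ring carbon that also bears a methylene group, whose oxygen belongs to an acetate ester. That ring has three carbons. The step drawn here, read from left to right, is an addition of the S-H bond of a single thiol molecule across a carbonyl oxide, computed in the gas phase.

The two separate molecules of the left side become one molecule on the right, `CC(=O)OCC1([S:2][C:8](C)(C)[O:4][OH:7])CC1`, which holds all the atoms of both. C8-S2 is a new bond, joining the sulfur of the thiol to the carbon of the carbonyl oxide. O7-H2 is a new bond as well, and it makes the oxygen end a hydroperoxide group. S2-H2 is gone, as H2 passes from S2 to O7. C8-O4 drops to a single bond, and O4 and O7 carry no formal charge on the product side. S2 now bears two carbons, the ring carbon and C8, and C8 has four single bonds.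

The geometries come from B3LYP-D3(BJ)/def2-SVP and stay the same at both levels; the energies are electronic, in the gas phase; reaction energies are differences between the separate, relaxed molecules of the two sides. This step's reaction energy is -45.9 kcal/mol at B3LYP-D3(BJ)/def2-SVP and -39.6 kcal/mol at B3LYP-D3(BJ)/def2-TZVP: a shift of +6.3 kcal/mol. In this class, with 92 steps counted, the same change of level shifts the reaction energy by +6.0 kcal/mol in the median, by +5.2 kcal/mol to +7.4 kcal/mol in eight of ten; this step is among those counted and lies inside that span. For a further step of this class, add 6.0 kcal/mol to the value at B3LYP-D3(BJ)/def2-SVP, and the result estimates that step's reaction energy at B3LYP-D3(BJ)/def2-TZVP; 1.4 kcal/mol is the margin, as far as that span reaches from the median; what the margin covers is the shift's spread among the counted steps, not the error of either level. Applied to this step, the rule turns -45.9 kcal/mol into -39.9 kcal/mol (plus 6.0 kcal/mol); the value computed at B3LYP-D3(BJ)/def2-TZVP is -39.6 kcal/mol, a gap of 0.3 kcal/mol, inside the margin; without the median shift the two values lie 6.3 kcal/mol apart.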